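How far apart do the two computed barriers of the step `CC(C)(O)[N:7](C)[O:2][CH3:9]>>CC(C)(O)[N+:7](C)([O-:2])[CH3:9]` lie, how does that gap stand among the steps classed with it, and what is to be allowed for on a next step? The steps classed with this one are steps that start from one molecule, taken from two public data sets and computed anew; they share one pattern of bonds with it: a carbon-nitrogen bond forms and a carbon-oxygen bond breaks. For the class it counts which bonds change and which of them share an atom, nothing else in the molecule; no member has more than 10 non-hydrogen atoms. N7 carries a methyl group, O2 and a tertiary carbon, and that carbon bears two methyl groups and a hydroxyl group. O2 stands between N7 and the methyl carbon C9, and it carries no hydrogen. C9 has three hydrogens and O2 as its one non-hydrogen neighbour. The reactant carries no formal charge, and no ring is drawn in it. The atom that changes partners is C9: C9-N7 forms and C9-O2 breaks in the same step, and the methyl group passes from oxygen to the neighbouring nitrogen. In the product `CC(C)(O)[N+:7](C)([CH3:9])[O-:2]`, C9 is bonded to N7 through the new bond; N7 now bears two methyl groups, the tertiary carbon and O2, with a formal positive charge, and O2 bears a formal negative charge and has N7 as its one neighbour. Electronic energies in the gas phase, barriers from the minimum at the reactant end of the path; both levels on geometries from B3LYP-D3(BJ)/def2-SVP. The barrier of this step: 75.8 kcal/mol at B3LYP/def2-SVP; 74.6 kcal/mol at B3LYP-D3(BJ)/def2-SVP; the move, -1.2 kcal/mol. For that change the class's median is -0.8 kcal/mol over 120 steps computed alike; eight of ten lie between -1.8 kcal/mol and -0.2 kcal/mol; this step lies inside that span. The class moves by -0.8 kcal/mol in the median, by less than its allowance; on a single step the median may help or not; the barrier at B3LYP-D3(BJ)/def2-SVP of a next step computed alike is estimated by its barrier at B3LYP/def2-SVP with the class's median added, give or take 1.0 kcal/mol: in the class itself that held for eight of ten or more of the steps. If nothing is added, this step's barrier at B3LYP/def2-SVP is 1.2 kcal/mol off the one at B3LYP-D3(BJ)/def2-SVP; with the median added the sum reads 75.0 kcal/mol and misses by 0.4 kcal/mol: within the allowance. This step belongs to the 120 steps counted.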